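How high is the barrier on each of the two paths by which `C[C@@H:5]1[O:8][C:3](=O)[CH2:4][CH:1]=[C:9]1c1cccc(C(F)(F)F)c1` loses carbon dioxide, one giving the Z-alkene and one giving the E-alkene, and what sets their transition states apart?

The reactant is a six-membered lactone. Going round the ring, O8 is bonded to C3, which bears the carbonyl oxygen. C3 is bonded to the methylene carbon C4, and C4 to C1, which carries one hydrogen. C1 is double-bonded to C9, C9 is bonded to C5, and C5 is bonded back to O8. C9 bears the aryl ring, a phenyl ring with a trifluoromethyl group at the meta position. C5 is a stereocentre with a methyl group and one hydrogen.

Both paths change the same bonds. C4-C3 breaks and C5-O8 breaks. C1-C9 drops to a single bond. C4-C1 rises to a double bond, C9-C5 rises to a double bond, and O8-C3 rises to a double bond. For the Z-alkene path the whole change is `C[C@@H:5]1[O:8][C:3](=O)[CH2:4][CH:1]=[C:9]1c1cccc(C(F)(F)F)c1>>C/[CH:5]=[C:9](\c1cccc(C(F)(F)F)c1)[CH:1]=[CH2:4].O=[C:3]=[O:8]`. The paths part only at the double bond between C9 and C5 of the diene. The Z-alkene path ends at `[CH2:4]=[CH:1]/[C:9](=[CH:5]/C)c1cccc(C(F)(F)F)c1`, with the methyl cis to the aryl ring across that bond, and the E-alkene path ends at `[CH2:4]=[CH:1]/[C:9](=[CH:5]\C)c1cccc(C(F)(F)F)c1`, with the methyl cis to C1. Both release `O=C=O`.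

From the structures one would expect the choice to rest on the methyl on C5 and the aryl ring on C9. The forecaster reasoned that on the Z-alkene path the methyl would have to pass close to the aryl ring. It reasoned that the ring would then twist further out of conjugation with the forming diene, and it expected that part of the ring's stabilisation of the transition state would be lost. On the E-alkene path the forecaster mistakenly took the methyl to meet only the small hydrogen on C1, when in fact the methyl must turn inward towards the C4 methylene, and it expected that the ring would stay nearer to coplanarity. The forecaster expected that the E-alkene path would have the lower barrier, and it guessed a gap of the size that a methyl cis to an aryl ring across a forming double bond should bring.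

What follows is electronic energy at ωB97M-V/def2-TZVP on geometries from B3LYP-D3(BJ)/def2-SVP in the gas phase wherever nothing else is named, with each barrier counted from the reactant at its lowest located minimum. The blind forecast that the E-alkene path would have the lower barrier does not hold: the barrier in electronic energy above the reactant at its lowest located minimum at ωB97M-V/def2-TZVP//B3LYP-D3(BJ)/def2-SVP in the gas phase on the E-alkene path, 50.6 kcal/mol, is higher than that on the Z-alkene path, 42.3 kcal/mol. As to the size, the blind forecast of 2.0 kcal/mol for the gap by which the E-alkene path would lie below the other, both barriers taken in electronic energy above the reactant at its lowest located minimum at ωB97M-V/def2-TZVP//B3LYP-D3(BJ)/def2-SVP in the gas phase, came out 10.3 kcal/mol too large.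

The Z-alkene path is favoured over the E-alkene path, of the paths computed: the barrier in electronic energy above the reactant at its lowest located minimum at ωB97M-V/def2-TZVP//B3LYP-D3(BJ)/def2-SVP in the gas phase of the Z-alkene path lies 8.3 kcal/mol below that of the E-alkene path.

The next question is how far each path has come at its transition state. Bond orders are Wiberg bond orders in the IAO basis, at B3LYP-D3(BJ)/def2-SVP. The saddle point on the Z-alkene path shows 1.77 Å for C4-C3 and 2.20 Å for C5-O8 at the Z-alkene transition state, and C5-O8 is further along than C4-C3 at the Z-alkene transition state. The saddle point on the E-alkene path shows 1.81 Å for C4-C3 and 2.20 Å for C5-O8 at the E-alkene transition state, and C5-O8 is further along than C4-C3 at the E-alkene transition state. As for position along the path, the transition state is central in both paths.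

Set side by side, the two paths are about the same in the C5-O8 distance, the mean share of their change in bond order that the two breaking bonds have made and the synchronicity, all at the transition state. For the other breaking bond, C4-C3 at the E-alkene transition state, 1.81 Å, is longer than that bond at the Z-alkene transition state, 1.77 Å.

Beyond the saddle points lie the separated products. The reaction energy in electronic energy between the separate, relaxed molecules of the two sides at ωB97M-V/def2-TZVP//B3LYP-D3(BJ)/def2-SVP in the gas phase on the Z-alkene path, 3.1 kcal/mol, is lower than that on the E-alkene path, 4.8 kcal/mol.

One last comparison uses the method of the geometries: the barrier in electronic energy above the reactant at its lowest located minimum at B3LYP-D3(BJ)/def2-SVP in the gas phase on the Z-alkene path, 37.0 kcal/mol, is lower than that on the E-alkene path, 44.5 kcal/mol.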